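Bonds to make and break, read off `C/[N:8]=[CH:1]/[N-:3][N+:5]#[C:2]C1CCCC1>>C[n:8]1[cH:1][n:3][n:5][c:2]1C1CCCC1`: C2-N8 has to form, and the other changes are changes of bond order along the chain. As drawn, from left to right, this step is a ring closure of an N-imidoyl nitrile imine to a 4H-1,2,4-triazole. The reacting chain in the reactant runs N8, C1, N3, N5, C2. N8 carries a methyl group and is double-bonded to C1. C1 carries one hydrogen and is single-bonded to N3. N3 bears the formal negative charge and is single-bonded to N5, which bears the formal positive charge. N5 is triple-bonded to C2, and C2 carries a cyclopentyl group. In the product, C2-N8 closes a five-membered ring, and the formal charges are gone. C1-N3 rises to a double bond, C1-N8 drops to a single bond, and C2-N5, triple in the reactant, is drawn double. N8 now bears the methyl group, C1 and C2, all through single bonds. Both barriers start from the reactant at its lowest located minimum; B3LYP-D3(BJ)/def2-SVP, gas phase, is the level of geometries, harmonic frequencies and energies alike; in this class one molecule passes through the saddle point. To the electronic barrier is added the change in zero-point energy, the energy that a molecule's vibrations keep even at absolute zero. For this step the calculation gives 6.2 kcal/mol in electronic energy and 5.7 kcal/mol with zero-point energy: its correction is -0.5 kcal/mol. 65 of this class's steps give a median correction of -0.5 kcal/mol; their middle four fifths span -0.6 kcal/mol to -0.4 kcal/mol; the step told here lies inside that range. With 0.5 kcal/mol taken off, the electronic barrier met the barrier with zero-point energy within 0.1 kcal/mol in at least four of five counted steps; the same serves for a further step of the class. On this step the rule predicts 5.7 kcal/mol, the calculation finds 5.7 kcal/mol, 0.0 kcal/mol away, inside the margin.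

How often such an estimate holds was counted on some computed cases of the class; for further cases it may hold less often.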